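One bond has to be made and two have to be broken in `C[Se@:5](=[O:8])[C:2](C)(CCC(F)(F)F)[CH3:6]>>C[Se:5][OH:8].C[C:2](CCC(F)(F)F)=[CH2:6]`: H6-O8 forms, H6-C6 breaks and C2-Se5 breaks. I read this the way I read any scheme, by looking at what each atom carries. Se5 holds a methyl group, O8 and C2. C2 has no hydrogen of its own: it carries a methyl group, a second methyl group that is C6, and a two-carbon chain ending in the trifluoromethyl group. H6 is one of the hydrogens on C6. C6-C2 rises to a double bond, and Se5-O8 drops to a single bond. The two products are a small selenium compound carrying O8 and H6, and an alkene whose methylene end is C6. As drawn, from left to right, this step is a selenoxide syn elimination.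

The structures for this step come from B3LYP-D3(BJ)/def2-SVP: the saddle point and the minima on both sides were optimised there, and every other level here is a single point on those geometries. How high is the barrier? How far does the number differ from one level to another? And what is the energy between the two sides of the reaction? The setting, unless another is named: electronic energy, B3LYP-D3(BJ)/def2-SVP, the gas phase, with a barrier measured from the reactant at its lowest located minimum.

The geometry's own level gives an 18.1 kcal/mol barrier in electronic energy above the reactant at its lowest located minimum at B3LYP-D3(BJ)/def2-SVP in the gas phase. Swap the basis set and the calculation has a 20.2 kcal/mol barrier in electronic energy above the reactant at its lowest located minimum at B3LYP-D3(BJ)/def2-TZVP//B3LYP-D3(BJ)/def2-SVP in the gas phase. Next in line is a 20.0 kcal/mol barrier in electronic energy above the reactant at its lowest located minimum at B3LYP/6-31G(d)//B3LYP-D3(BJ)/def2-SVP in the gas phase. Keep that basis set, change the functional, and the result is a 24.8 kcal/mol barrier in electronic energy above the reactant at its lowest located minimum at M06-2X/6-31G(d)//B3LYP-D3(BJ)/def2-SVP in the gas phase. Two levels remain. One of them gives a 26.1 kcal/mol barrier in electronic energy above the reactant at its lowest located minimum at ωB97X-D/def2-TZVP//B3LYP-D3(BJ)/def2-SVP in the gas phase. The other gives a 25.7 kcal/mol barrier in electronic energy above the reactant at its lowest located minimum at ωB97M-V/def2-TZVP//B3LYP-D3(BJ)/def2-SVP in the gas phase.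

Now the reaction energies, with `C[Se@](=O)C(C)(C)CCC(F)(F)F` on one side and `C[Se]O` and `C=C(C)CCC(F)(F)F` on the other. In the order used for the barriers, the list opens with a reaction energy that comes to 4.2 kcal/mol in electronic energy between the separate, relaxed molecules of the two sides at B3LYP-D3(BJ)/def2-SVP in the gas phase. The basis-set swap gives a reaction energy that comes to 2.5 kcal/mol in electronic energy between the separate, relaxed molecules of the two sides at B3LYP-D3(BJ)/def2-TZVP//B3LYP-D3(BJ)/def2-SVP in the gas phase. The next level has a reaction energy that comes to -2.9 kcal/mol in electronic energy between the separate, relaxed molecules of the two sides at B3LYP/6-31G(d)//B3LYP-D3(BJ)/def2-SVP in the gas phase. Its partner on that basis set has a reaction energy that comes to 3.6 kcal/mol in electronic energy between the separate, relaxed molecules of the two sides at M06-2X/6-31G(d)//B3LYP-D3(BJ)/def2-SVP in the gas phase. The final pair starts with a reaction energy that comes to 3.3 kcal/mol in electronic energy between the separate, relaxed molecules of the two sides at ωB97X-D/def2-TZVP//B3LYP-D3(BJ)/def2-SVP in the gas phase. It closes with a reaction energy that comes to 2.3 kcal/mol in electronic energy between the separate, relaxed molecules of the two sides at ωB97M-V/def2-TZVP//B3LYP-D3(BJ)/def2-SVP in the gas phase.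

That leaves the barrier at each level set directly against the geometry's own level, taken in the same order. For the basis-set swap, set against B3LYP-D3(BJ)/def2-SVP, B3LYP-D3(BJ)/def2-TZVP//B3LYP-D3(BJ)/def2-SVP raises the barrier, counted from the reactant at its lowest located minimum, by 2.1 kcal/mol; both barriers are in electronic energy in the gas phase. For the next level in line, set against B3LYP-D3(BJ)/def2-SVP, B3LYP/6-31G(d)//B3LYP-D3(BJ)/def2-SVP raises the barrier, counted from the reactant at its lowest located minimum, by 1.9 kcal/mol; both barriers are in electronic energy in the gas phase. With the change of functional on that basis set, set against B3LYP-D3(BJ)/def2-SVP, M06-2X/6-31G(d)//B3LYP-D3(BJ)/def2-SVP raises the barrier, counted from the reactant at its lowest located minimum, by 6.7 kcal/mol; both barriers are in electronic energy in the gas phase. Of the final pair, set against B3LYP-D3(BJ)/def2-SVP, ωB97X-D/def2-TZVP//B3LYP-D3(BJ)/def2-SVP raises the barrier, counted from the reactant at its lowest located minimum, by 8.0 kcal/mol; both barriers are in electronic energy in the gas phase. For the remaining level, set against B3LYP-D3(BJ)/def2-SVP, ωB97M-V/def2-TZVP//B3LYP-D3(BJ)/def2-SVP raises the barrier, counted from the reactant at its lowest located minimum, by 7.6 kcal/mol; both barriers are in electronic energy in the gas phase.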